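`C=[N:8][C-:1]=[N+:5]=[CH:9][N:7]=[CH2:2]`

One bond has to be made in this step: C2-C1 forms, and no bond of the drawn skeleton breaks. The reactant `C=[N:8][C-:1]=[N+:5]=[CH:9][N:7]=[CH2:2]` is an open chain. C1 carries the formal negative charge and N5, its neighbour, the formal positive charge; N5 is joined to C9, C9 to N7, and N7 ends in the methylene carbon C2. On its other side C1 bears N8, which carries a second methylene group that takes no part in the ring. Joining C2 to C1 closes the chain C1, N5, C9, N7, C2 into the product `C=[N:8][C:1]1=[N:5][CH:9]=[N:7][CH2:2]1`, a ring of five atoms in which no formal charge is left. The drawn structures show what goes with the closure. C2-N7 drops to a single bond. C9-N7 rises to a double bond. C9-N5 drops to a single bond. The reacting atoms at the transition state form a ring of five atoms as well.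

Three questions are open. How high is the barrier to the closure? Where on the path does the transition state lie? How long is C2-C1, and how much of a bond is it, near the two ends of the path?

Two conventions come before the numbers. For the bonds, bond orders are Wiberg bond orders in the IAO basis. For the energies, barriers are counted from the minimum at the reactant end of the path; unless something else is named they are given in electronic energy, in the gas phase, at B3LYP-D3(BJ)/def2-SVP.

The place to look near the reactant end is the gap between the charged carbon C1 and the methylene carbon C2, the two termini of the chain. In the calculation, at 2% of the stretch of the path in which the bonds change the electronic energy at B3LYP-D3(BJ)/def2-SVP in the gas phase is 1.5 kcal/mol above the minimum at the reactant end of the path, with C2-C1 at 2.64 Å (bond order 0.12).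

The next thing to look for is the top of the profile. As computed, the transition state lies at 25% of the stretch of the path in which the bonds change, and judged by how far the bond changes have come, the transition state is early. The saddle point stands for a 2.8 kcal/mol barrier in electronic energy above the minimum at the reactant end of the path at B3LYP-D3(BJ)/def2-SVP in the gas phase. A single-point energy on the same geometries yields a 0.1 kcal/mol barrier in electronic energy above the minimum at the reactant end of the path at ωB97M-V/def2-TZVP//B3LYP-D3(BJ)/def2-SVP in the gas phase.

Beyond the saddle point the question is whether the closure pauses anywhere. According to the computed profile, the path runs in one stage. For the new bond itself, C2-C1 reaches half of its change at 52% of the stretch of the path in which the bonds change.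

What remains is the product end, where C1 and C2 are ring neighbours and the distance between them is again the quantity to read. There at 97% of the stretch of the path in which the bonds change the electronic energy at B3LYP-D3(BJ)/def2-SVP in the gas phase is 28.0 kcal/mol below the minimum at the reactant end of the path, with C2-C1 at 1.60 Å (bond order 0.93).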